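`C=C/[CH:2]=[CH:9]\[CH:6]=[CH:4]/[CH2:8]C1CCC1>>C=C[CH2:2]/[CH:9]=[CH:6]\[CH:4]=[CH:8]\C1CCC1`

`C=C/[CH:2]=[CH:9]\[CH:6]=[CH:4]/[CH2:8]NC(C)=O>>C=C[CH2:2]/[CH:9]=[CH:6]\[CH:4]=[CH:8]\NC(C)=O`

One class holds both reactions shown: taken from left to right as drawn, either one is a [1,5]-sigmatropic hydrogen shift.

The cyclobutyl member and the acetamido member share one carbon chain, and the named atoms run through it in the same order on both sides: C2, C9, C6, C4, C8. On the left-hand side of each reaction, a vinyl end sits on C2, double bonds link C2 to C9 and C6 to C4, and C8 is a saturated carbon that holds H8 and the varied group. On the right-hand side, C2 is a saturated carbon between the vinyl end and C9, holding the former H8, and C8 is a doubly bonded carbon that holds the varied group. Reading across, H8-C2 forms and H8-C8 breaks. C6-C9 rises to a double bond and C8-C4 rises to a double bond, while C4-C6 drops to a single bond and C9-C2 drops to a single bond. The one group changed is the substituent on C8: a cyclobutyl ring, joined through a ring carbon, in the cyclobutyl member, and an acetamido group, joined through its nitrogen, in the acetamido member. On both sides it sits directly on C8, an atom whose bonds change, at the other end of the chain from C2.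

Both reaction energies are defined alike: the difference between the reactant and the product, each at its lowest located minimum, with the left-hand side subtracted; the level B3LYP-D3(BJ)/def2-SVP and electronic energy are common to the four reaction energies; in the solvent model no structure is relaxed again: reactants and products stand as optimised in the gas phase; lower means more negative or less positive, and a lower member is named only where the two differ by more than 1.0 kcal/mol.

For the reaction energy in the gas phase the calculation returns 4.9 kcal/mol for the cyclobutyl member and -0.8 kcal/mol for the acetamido member: the acetamido member is lower in reaction energy by 5.7 kcal/mol.

Taken in a conductor-like polarizable continuum model of acetonitrile, the reaction energy is 5.0 kcal/mol in the cyclobutyl member's case and -0.9 kcal/mol in the acetamido member's: a difference of 5.9 kcal/mol, and the acetamido member lies lower.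

Subtracting the cyclobutyl member's reaction energy from the acetamido member's gives the energy of a formal exchange: the acetamido member's reaction forwards, the cyclobutyl member's backwards.

Putting the conductor-like model of acetonitrile in place of the gas phase shifts the cyclobutyl member's reaction energy by +0.1 kcal/mol and the acetamido member's by -0.1 kcal/mol; with its sign, the difference is -5.7 kcal/mol before and -5.9 kcal/mol after the change, 0.2 kcal/mol apart.

In this class, where 206 pairs of 137 reactions are counted, a reaction energy shifts by 0.3 kcal/mol in the median, a difference by 0.3 kcal/mol (sizes only); eight in ten differences change by 0.8 kcal/mol at most; a lower member can be named in the gas phase in 120 pairs: in the conductor-like model of acetonitrile the same member is lower in 91, the other in none, and the call is too close in 29; this pair is one of the pairs counted for the class.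

Given a further pair from this class, estimate the difference in the conductor-like model of acetonitrile by the one in the gas phase; eight times out of ten the two lie within 0.8 kcal/mol; of the 120 ranked pairs the ranking survives in 91; for a single reaction energy the median shift, 0.3 kcal/mol, is not above the 0.3 kcal/mol by which a difference changes; whether the continuum model is right in itself, these counts do not say.

The rule, applied to this pair, misses by 0.2 kcal/mol, within the 0.8 kcal/mol allowed; and the acetamido member keeps the lower reaction energy from the gas phase to the conductor-like model of acetonitrile.

How often such an estimate holds was counted on some computed cases of the class; for further cases it may hold less often.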